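Take the two structures and start with the groups at the reacting atoms: `CC/[N:9]=[CH:4]/[CH:8]=[CH:1]\[O:2][SiH:6](C)C>>CC[N:9](/[CH:4]=[CH:8]\[CH:1]=[O:2])[SiH:6](C)C`. The step drawn here, read from left to right, is a 1,5-shift of a silyl group from oxygen to nitrogen.

What sits on the left? You have an imine and a silyl enol ether joined in one chain. N9 carries an ethyl group and is double-bonded to C4, C4 is singly bonded to C8, C8 is double-bonded to C1, and C1 is singly bonded to O2. Si6 is bonded to O2, and you find two methyl groups and one hydrogen on that silicon. C4, C8 and C1 each carry one hydrogen.

What stands on the right? You have an aldehyde at the C1 end of the chain, and at the other end an enamine nitrogen, N9, whose three partners are the ethyl group, Si6 and C4.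

Which bond is new on the product side? N9-Si6 forms. Which one is gone? O2-Si6 breaks, as Si6 passes from O2 to N9. And along the chain? N9-C4 drops to a single bond, C4-C8 rises to a double bond, C8-C1 drops to a single bond, and C1-O2 rises to a double bond.

The two levels differ in how the energy is computed, not in the structures: the geometries are those of B3LYP-D3(BJ)/def2-SVP; by reaction energy is meant the difference between the reactant and the product, each at its lowest located minimum; all energies are electronic energies in the gas phase. This step's reaction energy reads -1.6 kcal/mol at B3LYP-D3(BJ)/def2-SVP and -0.1 kcal/mol at B3LYP-D3(BJ)/def2-TZVP, a shift of +1.5 kcal/mol. For this class (38 counted steps), the shift has its median at +1.5 kcal/mol; +1.1 kcal/mol to +2.2 kcal/mol holds eight of ten; this step, not one of those counted, lies inside that span. On a further step of the class, add 1.5 kcal/mol to the value at B3LYP-D3(BJ)/def2-SVP, and the result estimates that step's reaction energy at B3LYP-D3(BJ)/def2-TZVP, allowing 0.7 kcal/mol, that span's farthest reach from its median; that margin is on the change of level alone. On this step -1.6 kcal/mol plus 1.5 kcal/mol gives -0.1 kcal/mol, which is the value computed at B3LYP-D3(BJ)/def2-TZVP to the tenth; if the 1.5 kcal/mol is left out, the gap comes to 1.5 kcal/mol.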